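Which bonds have to be made, and which have to change, before anything can be claimed about this step? As drawn, the step is `COC(=O)[c:6]1[n:7][n:4][cH:9][n:5][n:3]1.CC[C:1]#[CH:2]>>CC[C:1]1=[CH:2][C@@H:9]2[N:4]=[N:7][C@@:6]1(C(=O)OC)[N:3]=[N:5]2`. Two bonds form, C6-C1 and C9-C2, and the alkyne carbons C1 and C2 then bridge the ring carbons C6 and C9 of the six-membered ring. C6 carries the ester group and C1 the ethyl group, while C9 and C2 each carry a hydrogen. Nothing has to break outright: the drawn product keeps all six ring atoms joined. In the ring, C6-N3, C6-N7, N5-C9 and N4-C9 each drop to a single bond, and N3-N5 and N7-N4 each rise to a double bond; outside it, C1-C2 drops to a double bond. As drawn, from left to right, this step is a Diels-Alder reaction of an azine with an alkyne.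

What must a reader know before trusting a barrier for this step? A barrier is always a barrier at some level, and that level has to be named. The saddle point and the minima on both sides were optimised at B3LYP-D3(BJ)/def2-SVP; every other level here is a single point on those geometries. How far does the number differ from level to level, and does the difference run the same way each time? What follows is electronic energy at B3LYP-D3(BJ)/def2-SVP in the gas phase, with each barrier counted from the separated molecules, wherever nothing else is named.

Does a single point leave the number alone? With B3LYP-D3(BJ)/def2-SVP as the reference, M06-2X/def2-TZVP//B3LYP-D3(BJ)/def2-SVP gives a barrier, counted from the separated molecules, that is 5.1 kcal/mol higher, in electronic energy in the gas phase. And the other single point? With B3LYP-D3(BJ)/def2-SVP as the reference, ωB97X-D/def2-TZVP//B3LYP-D3(BJ)/def2-SVP gives a barrier, counted from the separated molecules, that is 7.2 kcal/mol higher, in electronic energy in the gas phase.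

Those are differences only. What, then, are the barriers themselves, taken in the same order of levels? With the saddle point and the minima on both sides kept as optimised at B3LYP-D3(BJ)/def2-SVP, the barrier in electronic energy above the separated molecules in the gas phase comes to 9.1 kcal/mol at B3LYP-D3(BJ)/def2-SVP, 14.2 kcal/mol at M06-2X/def2-TZVP and 16.3 kcal/mol at ωB97X-D/def2-TZVP.

One question remains, and the saddle point plays no part in it: what energy separates the reactants `COC(=O)c1nncnn1` and `C#CCC` from the product `CCC1=C[C@H]2N=N[C@]1(C(=O)OC)N=N2`? The optimised minima come with a reaction energy of -42.9 kcal/mol between the separate, relaxed molecules of the two sides, in electronic energy at B3LYP-D3(BJ)/def2-SVP in the gas phase. Next comes a reaction energy of -39.2 kcal/mol between the separate, relaxed molecules of the two sides, in electronic energy at M06-2X/def2-TZVP//B3LYP-D3(BJ)/def2-SVP in the gas phase. The remaining single point brings a reaction energy of -40.2 kcal/mol between the separate, relaxed molecules of the two sides, in electronic energy at ωB97X-D/def2-TZVP//B3LYP-D3(BJ)/def2-SVP in the gas phase.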